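Here is the reaction as drawn, and I want you to read off the groups on its reacting atoms: `COc1cccc(/[N:4]=[C:9](\C)[O:3][C:5](C)=O)c1>>COc1cccc([N:4]([C:9](C)=[O:3])[C:5](C)=O)c1`. As drawn, from left to right, this step is a Mumm rearrangement.

What sits on N4 in the reactant? It carries an aromatic ring with a methoxy group meta to the nitrogen, and a double bond joins it to C9. And what does C9 bear? You find a methyl group on it and a single bond to O3. O3 links C9 to C5, and C5 bears a methyl group of its own and a doubly bonded oxygen: an acetyl group on O3. Now read along the open chain N4, C9, O3, C5, and you count three bonds between N4 and C5.

Which bonds change across the arrow? N4-C5 forms and O3-C5 breaks. C9-O3 rises to a double bond, and C9-N4 drops to a single bond.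

What is new in the product? N4 now bears three carbons: the aromatic ring carbon, C9 and C5. C9 holds O3 as a carbonyl oxygen, and you have two acetyl groups on one nitrogen.

The two barriers told here count from the reactant at its lowest located minimum; in this class one molecule passes through the saddle point; all at B3LYP-D3(BJ)/def2-SVP in the gas phase, the geometries and harmonic frequencies too. Vibrations keep half a quantum each even at absolute zero: the zero-point energy; its change on the way to the saddle point goes into the barrier. -0.6 kcal/mol: that is the correction of this step, whose barrier is 17.7 kcal/mol in electronic energy and 17.1 kcal/mol with zero-point energy. Four in five of 155 counted steps of the class show a correction from -1.1 kcal/mol to -0.6 kcal/mol, median -0.8 kcal/mol; this step's correction lies at the upper end of that range. Taking 0.8 kcal/mol off the electronic barrier of each of these steps gave the one with zero-point energy to within 0.3 kcal/mol in at least four cases in five: the margin to keep. For this step the median correction gives 16.9 kcal/mol, the computed barrier 17.1 kcal/mol: a gap of 0.2 kcal/mol, inside the margin.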